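I start from the drawing, `C=CC[N+:3](=[CH2:1])[O-:4].COC(OC)[CH:9]=[CH2:8]>>C=CC[N:3]1[CH2:1][C@@H:9](C(OC)OC)[CH2:8][O:4]1`, and from what it asks of me: C1-C9 and O4-C8 have to be made. Nothing breaks outright. C1-N3 drops to a single bond, and C9-C8 drops to a single bond. The step drawn here, read from left to right, is a 1,3-dipolar cycloaddition of a nitrone to an alkene.

I read the partners next. N3 bears the positive charge and O4 the negative one. C1 is a methylene end on N3. C9 carries the dimethoxymethyl group, and C8 is the methylene end of the alkene. C1 bonds to C9 and O4 bonds to C8, so a ring closes. I count it in the product: N3, C1, C9, C8, O4, five atoms. The other carbon-carbon double bond, on the chain at N3, stays as drawn.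

Now the structures of the calculation. The saddle point and the minima on both sides were optimised at B3LYP-D3(BJ)/def2-SVP. The saddle point is endo, and its reacting atoms form a ring of five atoms. Every other level here is a single point on those structures. That leaves me three questions. How high is the barrier at each level? What is the reaction energy at each? By how much does each barrier differ from the one at the level of the optimisation?

The setting, unless another is named: electronic energy, B3LYP-D3(BJ)/def2-SVP, the gas phase, with a barrier measured from the separated molecules. I begin at home, where the calculation gives a barrier of 4.3 kcal/mol in electronic energy above the separated molecules at B3LYP-D3(BJ)/def2-SVP in the gas phase. I change the functional, keep the basis set, and get a barrier of 3.1 kcal/mol in electronic energy above the separated molecules at PBE0-D3(BJ)/def2-SVP//B3LYP-D3(BJ)/def2-SVP in the gas phase. I change the functional again, still on that basis set, and get a barrier of 6.6 kcal/mol in electronic energy above the separated molecules at ωB97X-D/def2-SVP//B3LYP-D3(BJ)/def2-SVP in the gas phase. I change the basis set as well and arrive at a barrier of 10.1 kcal/mol in electronic energy above the separated molecules at ωB97X-D/6-311+G(d,p)//B3LYP-D3(BJ)/def2-SVP in the gas phase.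

Now the product side, in the same order. The optimised structures yield a -32.9 kcal/mol reaction energy in electronic energy between the separate, relaxed molecules of the two sides at B3LYP-D3(BJ)/def2-SVP in the gas phase. The next single point brings a -40.2 kcal/mol reaction energy in electronic energy between the separate, relaxed molecules of the two sides at PBE0-D3(BJ)/def2-SVP//B3LYP-D3(BJ)/def2-SVP in the gas phase. Then I have a -39.9 kcal/mol reaction energy in electronic energy between the separate, relaxed molecules of the two sides at ωB97X-D/def2-SVP//B3LYP-D3(BJ)/def2-SVP in the gas phase. The remaining one brings a -34.7 kcal/mol reaction energy in electronic energy between the separate, relaxed molecules of the two sides at ωB97X-D/6-311+G(d,p)//B3LYP-D3(BJ)/def2-SVP in the gas phase.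

I go back to the barrier and take each level against the level of the optimisation. First, going from B3LYP-D3(BJ)/def2-SVP to PBE0-D3(BJ)/def2-SVP//B3LYP-D3(BJ)/def2-SVP, in electronic energy in the gas phase, lowers the barrier, counted from the separated molecules, by 1.2 kcal/mol. Second, going from B3LYP-D3(BJ)/def2-SVP to ωB97X-D/def2-SVP//B3LYP-D3(BJ)/def2-SVP, in electronic energy in the gas phase, raises the barrier, counted from the separated molecules, by 2.3 kcal/mol. Third, going from B3LYP-D3(BJ)/def2-SVP to ωB97X-D/6-311+G(d,p)//B3LYP-D3(BJ)/def2-SVP, in electronic energy in the gas phase, raises the barrier, counted from the separated molecules, by 5.8 kcal/mol.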